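`[Pd+:1]<-1([CH2:6][CH2:3]c2cn3c(c(nc3cc2)-c2ccc(O)cc2)NC2CCCCC2)<-[P:5](C(C)C)(CC[P:4]1(C(C)C)C(C)C)C(C)C`

An ethyl chain sits on Pd1 through its end carbon C6, and its inner carbon C3 bears a fused imidazopyridine ring at the pyridine part. That ring carries a cyclohexylamino group and a para-hydroxyphenyl group on neighbouring carbons of its imidazole part. `[Pd+:1]<-1([CH2:6][CH2:3]c2cn3c(c(nc3cc2)-c2ccc(O)cc2)NC2CCCCC2)<-[P:5](C(C)C)(CC[P:4]1(C(C)C)C(C)C)C(C)C>>[PdH+:1]<-1<-2(<-[CH:3](=[CH2:6]2)c2cn3c(nc(c3NC3CCCCC3)-c3ccc(O)cc3)cc2)<-[P:4](C(C)C)(C(C)C)CC[P:5]1(C(C)C)C(C)C` Drawn on Pd1 are C6, P4 and P5, and the phosphorus atoms are joined through a chain that forms a chelate ring with the metal. The drawing shows a beta-hydride elimination at cationic palladium. At the start Pd1 carries bis(diisopropylphosphino)ethane. The origin of both geometries and energies is the neural network potential OrbMol v2. It is not drawn, but at the start H3 and C3 are already held by Pd1, an agostic contact. In the drawing Pd1-H3 forms while C3-H3 breaks; C3 joins Pd1 as part of the bound alkene. At the start C6 stands across Pd1 from P5, at the end the former H3 from P4, and no rearranged form was computed. The complex is a singly charged cation, taken without a counterion.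

Shown the structures, the kind of step and a remark on the starting form, and no number, the forecaster judged that the start already lay far along the path, with a cationic metal held by a strongly donating chelating diphosphine and the carbon-hydrogen bond at C3 already drawn onto Pd1. Little reorganisation seemed necessary, since C6 stayed on the metal and the step looked mainly like a shift of H3 from C3 to Pd1 with C3 moving in to form a side-on alkene, and a small barrier therefore seemed natural for such an electrophilic metal. The isopropyl groups crowded the metal and the heteroaryl-bearing C3, and the forecaster charged a little for the tilted alkene this forced. Against that it set the benzylic position of C3, whose developing alkene was conjugated with the electron-rich fused ring and helped both the saddle and the product. In the product it saw hydride opposite P4 weakening that phosphorus bond and only a weak donor alkene opposite P5, and although the strong new Pd1-H3 bond and the alkene offset the lost agostic bond, it judged the net step slightly uphill. The saddle was therefore placed late, near the product in energy and shape, with Pd1-H3 almost formed and C3-H3 stretched well past the agostic length without being fully broken.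

OrbMol v2 aims to copy ωB97M-V/def2-TZVPD; a small network taught at that level on similar steps corrected its electronic energies. Zero-point energy is not part of the electronic energies, while a hydrogen moves in this step. Counting starts at the starting minimum, in gas-phase electronic energy. The step passes over a barrier that comes to 4.1 kcal/mol. The path started from one starting conformer. On the barrier the forecaster said 5.0 kcal/mol, which is 0.9 kcal/mol too high. Counted from the start, the final form is 3.0 kcal/mol lower. For end minus start the guess stood at 3.0 kcal/mol, 6.0 kcal/mol too high.

C3-H3 moves from 1.20 Å in the reactant form to 1.67 Å at the saddle point. The guess for C3-H3 in the transition state, 1.48 Å, proved 0.19 Å too short. At the saddle point Pd1-H3 is 1.60 Å, in the product form 1.56 Å. The guess of 1.62 Å for Pd1-H3 at the transition state lay 0.02 Å too long. The angle C3-H3-Pd1 is 88° in the transition structure and 64° in the product form. In the reactant form Pd1-C3 is 2.32 Å, at the saddle point 2.26 Å. Pd1-C6 is 2.04 Å in the reactant form, 2.14 Å at the saddle and 2.32 Å in the product form. At the transition state C6-C3 reads 1.41 Å; it is 1.49 Å in the reactant form and 1.36 Å in the product form. Pd1-P4 passes from 2.25 Å in the reactant form to 2.32 Å at the saddle and to 2.41 Å in the product form. Pd1-P5 moves from 2.34 Å in the reactant form to 2.29 Å at the saddle and to 2.25 Å in the product form.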